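`FC(F)[C:6]#[N+:4][S-:8].C1C[C:3](=[O:9])CCO1>>FC(F)[C:6]1=[N:4][S:8][C:3]2(CCOCC2)[O:9]1`

`FC(F)(F)[C:6]#[N+:4][S-:8].C1C[C:3](=[O:9])CCO1>>FC(F)(F)[C:6]1=[N:4][S:8][C:3]2(CCOCC2)[O:9]1`

The pair shown is made of two reactions of a single class: from left to right as drawn, a 1,3-dipolar cycloaddition of a nitrile sulfide to a carbonyl group each time.

The same cyclic ketone, `C1C[C:3](=[O:9])CCO1`, stands on the left-hand side of both reactions: a six-membered ring that holds one ring oxygen and has O9 double-bonded to the ring carbon C3. Its partner there is a nitrile sulfide, with C6 triple-bonded to N4, a formal positive charge on N4 and a formal negative charge on the attached S8. In the difluoromethyl member this partner is `FC(F)[C:6]#[N+:4][S-:8]`, in the trifluoromethyl member `FC(F)(F)[C:6]#[N+:4][S-:8]`. The right-hand side holds a single spiro molecule: `FC(F)[C:6]1=[N:4][S:8][C:3]2(CCOCC2)[O:9]1` in the difluoromethyl member, `FC(F)(F)[C:6]1=[N:4][S:8][C:3]2(CCOCC2)[O:9]1` in the trifluoromethyl member. Its new five-membered ring runs through C6, N4, S8, C3 and O9, and it shares C3 with the six-membered ring. In both reactions, C6-O9 forms and S8-C3 forms. O9-C3 drops to a single bond, C6-N4 is a double bond on the right-hand side, and the formal charges are gone. The one group changed is the substituent on C6, difluoromethyl in one member and trifluoromethyl in the other. On both sides it sits directly on C6, an atom whose bonds change.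

For both members the reaction energy is taken between the separate, relaxed molecules of the two sides, right-hand side less left-hand side; what is compared throughout is the electronic reaction energy in the gas phase; lower means more negative or less positive, and a lower member is named only where the two differ by more than 1.0 kcal/mol; reactants and products keep the structures optimised at B3LYP-D3(BJ)/def2-SVP, at whichever level their energy is computed.

At M06-2X/def2-TZVP, -42.9 kcal/mol is computed as the reaction energy of the difluoromethyl member, -44.1 kcal/mol as that of the trifluoromethyl member; the two differ by 1.2 kcal/mol, with the trifluoromethyl member the lower.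

At ωB97M-V/def2-TZVP the difluoromethyl member shows a reaction energy of -46.8 kcal/mol, the trifluoromethyl member one of -47.8 kcal/mol; with a difference of 1.0 kcal/mol no lower member is named.

The difference, the trifluoromethyl member's reaction energy less the difluoromethyl member's, is what a formal exchange would cost or give: the trifluoromethyl member's reaction forwards together with the difluoromethyl member's backwards.

Putting ωB97M-V/def2-TZVP in place of M06-2X/def2-TZVP shifts the difluoromethyl member's reaction energy by -3.9 kcal/mol and the trifluoromethyl member's by -3.7 kcal/mol; the difference reads -1.2 kcal/mol at M06-2X/def2-TZVP and -1.0 kcal/mol at ωB97M-V/def2-TZVP and so changes by 0.2 kcal/mol.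

The count for this class covers 38 pairs built from 36 reactions: a pair's difference changes by a median of 0.7 kcal/mol, against 4.0 kcal/mol for a reaction energy alone, both as sizes; in eight pairs out of ten the change is 1.0 kcal/mol or less; a lower member is named at M06-2X/def2-TZVP in 34 pairs; at ωB97M-V/def2-TZVP that member stays lower in 30, gives way in none, and the call is too close in 4; this pair was itself counted.

Given a further pair from this class, no correction is applied: the difference at M06-2X/def2-TZVP is taken over at ωB97M-V/def2-TZVP, and eight times out of ten that misses by 1.0 kcal/mol or less; the lower member stays the lower in 30 of 34 pairs that can be ranked; one reaction energy alone shifts by 4.0 kcal/mol in the median, at least double the 0.7 kcal/mol of a difference; agreement between the two settings is counted; the accuracy of either level is a separate matter.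

For this pair the rule is off by 0.2 kcal/mol, a miss within the 1.0 kcal/mol that covers eight pairs in ten; at M06-2X/def2-TZVP the lower reaction energy belongs to the trifluoromethyl member; at ωB97M-V/def2-TZVP the call is too close.

How often such an estimate holds was counted on some computed cases of the class; for further cases it may hold less often.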